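`COC[NH2+:9][BH3-:4].Fc1cccc([CH:6]=[O:5])c1>>COC[NH:9][BH2:4].Fc1cccc([CH2:6][OH:5])c1`

`COC[NH2+:9][BH3-:4].Clc1ccccc1[CH:6]=[O:5]>>COC[NH:9][BH2:4].Clc1ccccc1[CH2:6][OH:5]`

The two reactions drawn here belong to one class: read from left to right, each is a transfer of two hydrogens from an amine borane to a carbonyl group.

Common to the 3-fluorophenyl member and the 2-chlorophenyl member is the amine borane: boron B4 carries three hydrogens, H4 among them, and is bonded to nitrogen N9, which carries two hydrogens, H9 among them, and a methoxymethyl group. As drawn, N9 bears the positive formal charge and B4 the negative one. The carbonyl compound in each member is an aromatic aldehyde, in which the carbonyl carbon C6 is double-bonded to O5 and bonded to a six-membered ring. Two bonds form, H9-O5 and H4-C6, and two break, H9-N9 and B4-H4; C6-O5 drops to a single bond. The one group that differs is the aryl group on C6, an atom that gains a bond. In the 3-fluorophenyl member, fluorine stands on the ring two ring bonds from the carbon attached to C6; in the 2-chlorophenyl member, chlorine stands on the ring carbon directly adjacent to that attachment carbon. Neither halogen gains or loses a bond. The products of each member are the neutral aminoborane, in which N9 retains one hydrogen and B4 two, and a benzyl alcohol bearing the halogen of its aldehyde, with the former H4 on C6 and the former H9 on O5.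

One set of geometries, from B3LYP-D3(BJ)/def2-SVP, serves both levels; the zero of both barriers is the separated molecules; the barriers are given in electronic energy, in the gas phase; at 1.0 kcal/mol or less a gap counts as too close to call.

At M06-2X/def2-TZVP one finds a barrier of 3.9 kcal/mol for the 3-fluorophenyl member and of 2.0 kcal/mol for the 2-chlorophenyl member: the two lie 1.9 kcal/mol apart, and the 2-chlorophenyl member has the lower barrier.

At ωB97M-V/def2-TZVP the calculation gives 5.9 kcal/mol for the 3-fluorophenyl member and 4.0 kcal/mol for the 2-chlorophenyl member, a gap of 1.9 kcal/mol with the 2-chlorophenyl member as the lower.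

The change from M06-2X/def2-TZVP to ωB97M-V/def2-TZVP moves the 3-fluorophenyl member's barrier by +2.0 kcal/mol and the 2-chlorophenyl member's by +2.0 kcal/mol: taken as the 2-chlorophenyl member's barrier less the 3-fluorophenyl member's, the gap is -1.9 kcal/mol before the change and after, the same to the tenth.

Over 102 counted pairs, made of 106 reactions of this class, the median size of a barrier's move is 1.8 kcal/mol, that of a gap's move 0.1 kcal/mol; 0.3 kcal/mol or less is the move of eight gaps in ten; of the 51 pairs whose gap is called at M06-2X/def2-TZVP, the order at ωB97M-V/def2-TZVP is the same in 50, the reverse in none and too close to call in 1; this pair is among those counted.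

If a further pair of this class is in question, the gap at ωB97M-V/def2-TZVP is usually found within 0.3 kcal/mol of the gap at M06-2X/def2-TZVP; a single barrier is another matter: its median move, 1.8 kcal/mol, is at least twice the gap's, 0.1 kcal/mol; the 0.3 kcal/mol comes from the spread of the gaps' moves and says nothing of the error of either level.

Worked on this pair: a move of 0.0 kcal/mol, within the allowance of 0.3 kcal/mol; the pair's order holds: the 2-chlorophenyl member has the lower barrier at M06-2X/def2-TZVP and at ωB97M-V/def2-TZVP.

How often such an estimate holds was counted on some computed cases of the class; for further cases it may hold less often.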